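From `C[O:4][C:2]Cl.COC[SiH:5](C)C>>COC[Si:5](C)(C)[C@@H:2](Cl)[O:4]C` one reads the bonds to be made and broken: C2-Si5 forms, C2-H5 forms, and Si5-H5 breaks.

As drawn, from left to right, this step is an insertion of a singlet carbene into the Si-H bond of a hydrosilane.

C2 starts out bonded to chlorine and to O4 alone, and it ends with four neighbours: chlorine, O4, Si5 and the former H5. Si5 keeps its two methyl groups and its methoxymethyl group throughout. The path between these two ends passes a saddle point. How high is that saddle point? Does the answer stay put when the bare electronic energy gives way to other kinds of energy, and what does the choice of standard state do to it?

Every number here needs a convention first: the level is ωB97M-V/def2-TZVP//B3LYP-D3(BJ)/def2-SVP in the gas phase, the energies are given in electronic energy and a barrier is counted from the separated molecules, unless something else is named. This saddle point carries a barrier that comes to 9.1 kcal/mol in electronic energy above the separated molecules at ωB97M-V/def2-TZVP//B3LYP-D3(BJ)/def2-SVP in the gas phase.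

Zero-point energy is the next term to bring in. With it, the calculation gives a barrier that comes to 9.6 kcal/mol in electronic energy with zero-point energy above the separated molecules at ωB97M-V/def2-TZVP//B3LYP-D3(BJ)/def2-SVP in the gas phase. Going from electronic energy to electronic energy with zero-point energy at B3LYP-D3(BJ)/def2-SVP in the gas phase moves the barrier, counted from the separated molecules, by 0.5 kcal/mol: the two values count as about the same.

Enthalpy is the next kind of energy. Here the step shows a barrier that comes to 9.3 kcal/mol in enthalpy above the separated molecules at ωB97M-V/def2-TZVP//B3LYP-D3(BJ)/def2-SVP in the gas phase. Going from electronic energy to enthalpy at B3LYP-D3(BJ)/def2-SVP in the gas phase moves the barrier, counted from the separated molecules, by 0.2 kcal/mol: the two values count as about the same.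

Free energy comes next, treated harmonically to begin with. On this count the step has a barrier that comes to 21.8 kcal/mol in free energy (harmonic, 1 atm) above the separated molecules at ωB97M-V/def2-TZVP//B3LYP-D3(BJ)/def2-SVP in the gas phase. Going from electronic energy to free energy (harmonic, 1 atm) at B3LYP-D3(BJ)/def2-SVP in the gas phase raises the barrier, counted from the separated molecules, by 12.7 kcal/mol.

What becomes of this number when the low modes are handled after Grimme? The computed path then shows a barrier that comes to 22.6 kcal/mol in free energy (low modes after Grimme, 1 atm) above the separated molecules at ωB97M-V/def2-TZVP//B3LYP-D3(BJ)/def2-SVP in the gas phase. Going from electronic energy to free energy (low modes after Grimme, 1 atm) at B3LYP-D3(BJ)/def2-SVP in the gas phase raises the barrier, counted from the separated molecules, by 13.5 kcal/mol.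

The standard state remains. A standard state is the fixed reference pressure or concentration to which a free energy refers, and for dissolved species that reference is a concentration. With a concentration as reference, the harmonic treatment yields a barrier that comes to 19.9 kcal/mol in free energy (harmonic, 1 M) above the separated molecules at ωB97M-V/def2-TZVP//B3LYP-D3(BJ)/def2-SVP in the gas phase. Going from electronic energy to free energy (harmonic, 1 M) at B3LYP-D3(BJ)/def2-SVP in the gas phase raises the barrier, counted from the separated molecules, by 10.8 kcal/mol. With the low modes after Grimme, the same saddle point has a barrier that comes to 20.8 kcal/mol in free energy (low modes after Grimme, 1 M) above the separated molecules at ωB97M-V/def2-TZVP//B3LYP-D3(BJ)/def2-SVP in the gas phase. Going from electronic energy to free energy (low modes after Grimme, 1 M) at B3LYP-D3(BJ)/def2-SVP in the gas phase raises the barrier, counted from the separated molecules, by 11.7 kcal/mol.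

Where does the step lead? The path ends at `COC[Si](C)(C)[C@@H](Cl)OC`. The step has a reaction energy that comes to -57.7 kcal/mol in electronic energy between the minima at the two ends of the path at B3LYP-D3(BJ)/def2-SVP in the gas phase. It also has a reaction energy that comes to -58.4 kcal/mol in electronic energy between the minima at the two ends of the path at ωB97M-V/def2-TZVP//B3LYP-D3(BJ)/def2-SVP in the gas phase.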